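Notes to self on the ethyl shift in `[H]/N=C\[CH:4]([NH:5]C)[O:7][CH2:9]C`. The forecaster thought at once of a nitrogen lone pair displacing oxygen from the ethyl carbon inside one molecule. Before going on with that reasoning, here is what the drawing itself says. C4 carries both the ethoxy oxygen O7 and the methylamino nitrogen N5, and it also bears the imine carbon. With labels the step is `[H]/N=C\[CH:4]([O:7][CH2:9]C)[NH:5]C>>[H]/N=C\[CH:4]=[O:7].C[NH:5][CH2:9]C`. C9-N5 forms, C9-O7 breaks and N5-C4 breaks. The fragments left are `[H]/N=C\[CH:4]=[O:7]` and `C[CH2:9][NH:5]C`. The reacting atoms N5, C4, O7 and C9 make a ring of four atoms at the transition state.

Back to the forecast. The forecaster reasoned that this small ring is the only one open to the displacement, so that N5 could not reach C9 from the back and would have to come in from the side. It reasoned that orbital overlap in such a four-centre alkyl migration would be poor, and that the nitrogen would not be a strong enough nucleophile to make up for it. A high barrier was therefore expected, of the kind that should need forcing conditions. The imine group was expected to help the product side through conjugation with the new carbonyl, and it was thought to do little for the transition state. On geometry, the forecaster argued that the developing carbonyl at O7 should be what pushes the amine out, so that N5-C4 would have to lengthen substantially by the saddle point. Both breaking bonds were expected to be stretched beyond their normal lengths, with N5-C4 guessed a touch less stretched than C9-O7, since the forecaster pictured nitrogen leaving after the alkyl transfer. With making and breaking pictured as roughly midway, the forecaster concluded that the transition state would be central.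

Now the calculation, geometry to begin with. The ether bond starts with C9-O7 measuring 1.42 Å at the reactant end of the path, and the optimised saddle point has C9-O7 measuring 2.20 Å at the transition state. The forecast of 2.05 Å for C9-O7 is 0.15 Å shorter than the calculated value and counts as a hit. The new contact shows C9-N5 measuring 2.18 Å, on its way to C9-N5 measuring 1.46 Å at the product end of the path. Next the bond from C4 to nitrogen: the starting minimum has N5-C4 measuring 1.45 Å at the reactant end of the path, and the saddle point has N5-C4 measuring 1.48 Å at the transition state. On this length, the forecast of 2.00 Å for N5-C4 is 0.52 Å longer than the calculated value.

The vibration at the saddle point is a single imaginary frequency of 521i cm-1. Within it, of the stretching of the three forming and breaking bonds in the imaginary mode, C9-N5 makes up 57%, and of the stretching of the three forming and breaking bonds in the imaginary mode, N5-C4 makes up 2%.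

A note on conventions before any energy: barriers are counted from the minimum at the reactant end of the path; unless something else is named they are given in electronic energy, in the gas phase, at ωB97M-V/def2-TZVP//B3LYP-D3(BJ)/def2-SVP. The climb comes out as a barrier in electronic energy above the minimum at the reactant end of the path at ωB97M-V/def2-TZVP//B3LYP-D3(BJ)/def2-SVP in the gas phase that comes to 72.6 kcal/mol. For the height, the blind forecast of 48.0 kcal/mol for the barrier in electronic energy above the minimum at the reactant end of the path at ωB97M-V/def2-TZVP//B3LYP-D3(BJ)/def2-SVP in the gas phase lies 24.6 kcal/mol under the calculated value. The overall change is a 6.8 kcal/mol reaction energy in electronic energy between the minima at the two ends of the path at ωB97M-V/def2-TZVP//B3LYP-D3(BJ)/def2-SVP in the gas phase.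

How far has each bond come at the top? For the bookkeeping, charges are IAO charges and bond orders are Wiberg bond orders in the IAO basis, at B3LYP-D3(BJ)/def2-SVP. Bond by bond, C9-O7 has made 62% of its change in bond order at the transition state, while C9-N5 has made 40% of its change in bond order. For the third bond, N5-C4 has made 10% of its change in bond order. As an overall figure, the three forming and breaking bonds have made 37% of their change in bond order on average. Concerning where the saddle point sits, the blind forecast that the transition state would be central does not hold: the transition state is early.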